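`N#CC[N:5]=[N+:1]=[N-:8].CC(=O)N[C:7](C)=[CH2:6]`

Two new bonds have to be made here: N5-C7 forms, and N8-C6 forms. On the drawn structures no bond breaks outright. The azide is `N#CC[N:5]=[N+:1]=[N-:8]`, a chain of three nitrogens in which N5 carries the cyanomethyl group, N1 sits in the middle with the formal positive charge, and N8 is the open end with the formal negative charge. The alkene is `CC(=O)N[C:7](C)=[CH2:6]`. Its C7 holds a methyl group and the acetamide nitrogen, while C6 is a plain methylene end. As the two ends of the azide meet the two alkene carbons, C7-C6 drops to a single bond and N5-N1 drops to a single bond. What comes out is `CC(=O)N[C@@:7]1(C)[N:5](CC#N)[N:1]=[N:8][CH2:6]1`, a ring of three nitrogens and two carbons, with C7 now a carbon bearing four different neighbours. At the saddle point the reacting atoms N5, N1, N8, C6 and C7 form a ring of five atoms.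

The practical question is plain enough. How high is the hill between the two free molecules and that ring? And how firmly does the answer stand once the same geometries are handed to another method?

A number needs its terms spelled out, and the convention is this: unless something else is named, an energy here is an electronic energy at ωB97M-V/def2-TZVP on geometries from B3LYP-D3(BJ)/def2-SVP in the gas phase, and a barrier is counted from the separated molecules. On those terms, the step has a 13.7 kcal/mol barrier in electronic energy above the separated molecules at ωB97M-V/def2-TZVP//B3LYP-D3(BJ)/def2-SVP in the gas phase.

That is one reading of one saddle point. Keeping every structure frozen and changing only the method, the barrier in electronic energy above the separated molecules in the gas phase, always with the saddle point and the minima on both sides as optimised at B3LYP-D3(BJ)/def2-SVP, comes to 6.4 kcal/mol at B3LYP-D3(BJ)/def2-SVP, 6.8 kcal/mol at PBE0-D3(BJ)/def2-SVP, 11.0 kcal/mol at PBE0-D3(BJ)/def2-TZVP, 11.0 kcal/mol at ωB97X-D/def2-SVP and 13.7 kcal/mol at ωB97M-V/def2-TZVP.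

Next, each method can be held against the one that made the geometries. Keeping the small basis, set against B3LYP-D3(BJ)/def2-SVP, PBE0-D3(BJ)/def2-SVP//B3LYP-D3(BJ)/def2-SVP moves the barrier, counted from the separated molecules, by 0.4 kcal/mol, which counts as about the same, both in electronic energy in the gas phase. With the same functional in its other basis, set against B3LYP-D3(BJ)/def2-SVP, PBE0-D3(BJ)/def2-TZVP//B3LYP-D3(BJ)/def2-SVP raises the barrier, counted from the separated molecules, by 4.6 kcal/mol, both in electronic energy in the gas phase. As for the remaining functional with a shift on offer, set against B3LYP-D3(BJ)/def2-SVP, ωB97X-D/def2-SVP//B3LYP-D3(BJ)/def2-SVP raises the barrier, counted from the separated molecules, by 4.6 kcal/mol, both in electronic energy in the gas phase.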